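`C[C:6](=O)[O:3]/[CH:9]=[CH:1]\[C:2](c1ccncc1)=[O:8]`

Four ketones are compared in this case, and each carries the same acetyl group on O3, an oxygen bonded to C9 of the chain C9, C1, C2. At the other end of that chain stands the ketone oxygen O8, doubly bonded to C2, and C2 also bears the group that varies. C9 and C1 share a double bond and each carries one hydrogen. C6, the acetyl carbon, bears a methyl group and a carbonyl oxygen and is attached to O3. The 4-pyridyl member shows the arrangement with its labels: `C[C:6](=O)[O:3]/[CH:9]=[CH:1]\[C:2](c1ccncc1)=[O:8]>>C[C:6](=O)[O:8]/[C:2](c1ccncc1)=[CH:1]\[CH:9]=[O:3]`.

The reaction moves the acetyl carbon from one oxygen of the chain to the other. O8-C6 forms and O3-C6 breaks, and these are the only two bonds made or lost as drawn. Along the chain the double bonds change places: C2-C1 rises to a double bond, C9-O3 rises to a double bond, O8-C2 drops to a single bond and C1-C9 drops to a single bond. C9 thus starts as the enol carbon that bears O3 and ends as an aldehyde carbon, while C2 becomes the enol carbon that bears the acetylated O8. For the tert-butyl member the two sides are `CC(=O)O/C=C\C(=O)C(C)(C)C` and `CC(=O)O/C(=C\C=O)C(C)(C)C`.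

What differs sits on C2 alone. The varied group is bonded to the carbon that bears O8, so it lies at the receiving end of the chain and away from O3. As drawn, the members fall into two groups. In the 4-pyridyl, 4-chlorophenyl and phenyl members a ring is bonded to C2 through a ring carbon, and the three rings differ only at the position opposite that carbon: a ring nitrogen in the 4-pyridyl member, a carbon with chlorine in the 4-chlorophenyl member, a carbon with hydrogen in the phenyl member. In the tert-butyl member C2 bears a carbon with three methyl groups and no ring at all.

From the structures alone, a forecaster could reason its way to an order. The forecaster pictured a transition state in which the acetyl unit would carry positive character and the chain would carry the complementary negative character. The forecaster reasoned that the barrier should depend on how nucleophilic O8 is, since C6 would be the electrophilic partner. Groups that push electron density onto the ketone oxygen should make the attack easier, and groups that pull density away should make it harder. The forecaster expected that the tert-butyl group would act as a pure donor and would give the most reactive O8 and the lowest barrier. The forecaster reasoned that the size of this group should not interfere much. The forecaster judged that phenyl would come next, because its ring should supply some donation and should let the developing negative charge spread, though the latter reason is mistaken: resonance places that charge on O8, C1 and O3 and cannot carry it into a ring on C2. The chlorine of the 4-chlorophenyl member should withdraw more than it donates, and that should weaken O8 a little relative to phenyl. The forecaster expected that the 4-pyridyl ring would be the strongest acceptor of the set, and that its O8 would be the poorest nucleophile with the highest barrier.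

The energies can now enter. The level is ωB97M-V/def2-TZVP//B3LYP-D3(BJ)/def2-SVP in the gas phase and the energies are given in electronic energy, unless something else is named; a barrier is counted from the reactant at its lowest located minimum. On the ordering of the four barriers, the blind forecast that the barriers would rise in the order the tert-butyl member, the phenyl member, the 4-chlorophenyl member and the 4-pyridyl member stays open: the calculation does not settle it: in rising order of the barrier in electronic energy above the reactant at its lowest located minimum at ωB97M-V/def2-TZVP//B3LYP-D3(BJ)/def2-SVP in the gas phase: the phenyl member, 16.0 kcal/mol, and the tert-butyl member, 16.0 kcal/mol, and the 4-chlorophenyl member, 16.2 kcal/mol, and the 4-pyridyl member, 16.4 kcal/mol, about the same. Across the series the calculation finds a range of 0.4 kcal/mol between the lowest and the highest value of the barrier in electronic energy above the reactant at its lowest located minimum at ωB97M-V/def2-TZVP//B3LYP-D3(BJ)/def2-SVP in the gas phase in the series. The optimised geometries carry energies of their own, with a range of 0.4 kcal/mol between the lowest and the highest value of the barrier in electronic energy above the reactant at its lowest located minimum at B3LYP-D3(BJ)/def2-SVP in the gas phase in the series.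

Which other quantity changes from member to member? Take the reaction energy, the step from the reactant to the isomer with the acetyl group on O8. In rising order of the reaction energy in electronic energy between the separate, relaxed molecules of the two sides at ωB97M-V/def2-TZVP//B3LYP-D3(BJ)/def2-SVP in the gas phase: the tert-butyl member, 1.2 kcal/mol; the phenyl member, 2.3 kcal/mol, and the 4-pyridyl member, 2.4 kcal/mol, and the 4-chlorophenyl member, 2.7 kcal/mol, about the same.

Next comes the geometry at the saddle point. Bond orders are Wiberg bond orders in the IAO basis and charges are IAO charges, at B3LYP-D3(BJ)/def2-SVP. The transition state is central in all four members. The two distances to read are those from C6 to the two oxygens. O8-C6 at the transition state of the 4-pyridyl member, 1.77 Å, and O3-C6, 1.77 Å, are about the same, and O8-C6 at the transition state of the tert-butyl member, 1.76 Å, and O3-C6, 1.76 Å, are about the same. For the two remaining rings, O8-C6 at the transition state of the 4-chlorophenyl member, 1.76 Å, and O3-C6, 1.77 Å, are about the same, and O8-C6 at the transition state of the phenyl member, 1.76 Å, and O3-C6, 1.76 Å, are about the same.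

A further quantity is the charge on the three atoms at the centre of the shift, O8, O3 and C6. The calculation assigns a charge of -0.40 e on O8 at the transition state of the 4-pyridyl member, a charge of -0.38 e on O3 and a charge of 0.55 e on C6. The one member with no ring on C2 carries a charge of -0.40 e on O8 at the transition state of the tert-butyl member, a charge of -0.38 e on O3 and a charge of 0.55 e on C6. With chlorine on the ring, the same atoms hold a charge of -0.40 e on O8 at the transition state of the 4-chlorophenyl member, a charge of -0.38 e on O3 and a charge of 0.55 e on C6. The unsubstituted ring comes with a charge of -0.40 e on O8 at the transition state of the phenyl member, a charge of -0.38 e on O3 and a charge of 0.55 e on C6.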